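`C[C:9](=[O:2])[SiH2:1]c1ccc(Br)cc1`

Two groups flank the carbonyl carbon C9 in the drawing, a methyl group and the silicon atom Si1, and Si1 in turn carries two hydrogens and a para-bromophenyl ring: `C[C:9](=[O:2])[SiH2:1]c1ccc(Br)cc1>>C[C:9][O:2][SiH2:1]c1ccc(Br)cc1`. The step drawn here, read from left to right, is a 1,2-shift of silicon from carbon to oxygen in an acylsilane. The reactant is a neutral acylsilane in which C9 has three partners: the methyl carbon, Si1, and O2 through a double bond. O2 is terminal on this side, bonded to C9 alone. The ring is a six-membered ring of carbons, joined to Si1 through one ring carbon, with the bromine on the carbon opposite. The product is an isomer of the reactant, also drawn neutral, with a chain running from the methyl carbon through C9 and O2 to Si1. C9 in the product is drawn with two bonds and no hydrogen, a carbene carbon with the methyl group on one side and O2 on the other. O2 is now bonded to two atoms, C9 and Si1. The new bond on the product side is Si1-O2, and the bond gone from the reactant is Si1-C9. C9-O2 drops to a single bond. By reaction energy is meant the difference between the reactant and the product, each at its lowest located minimum; the geometries come from B3LYP-D3(BJ)/def2-SVP and stay the same at both levels; electronic energies in the gas phase are used throughout. This step's reaction energy reads 32.7 kcal/mol at B3LYP-D3(BJ)/def2-SVP and 26.0 kcal/mol at ωB97M-V/def2-TZVP: a shift of -6.7 kcal/mol. Within the class, over 105 counted steps, the shift has its median at -6.6 kcal/mol; -6.9 kcal/mol to -6.3 kcal/mol holds eight of ten; this step is among those counted and lies inside that span. For a further step in this class, its reaction energy at B3LYP-D3(BJ)/def2-SVP less 6.6 kcal/mol stands for the one at ωB97M-V/def2-TZVP; the margin is 0.3 kcal/mol (how far the span above reaches from its median); it is the shift's spread that the margin measures: how near either level comes to the true value is another matter. Applied to this step, the rule turns 32.7 kcal/mol into 26.1 kcal/mol (less 6.6 kcal/mol); the calculation at ωB97M-V/def2-TZVP has 26.0 kcal/mol, 0.1 kcal/mol away, inside the margin.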